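Let us put both partners on the board, with labels on the atoms that react: `C=[C:6](C)[NH2:5].CC(C)[CH2:9][NH2:8]>>[H]/[N:8]=[CH:9]/C(C)C.C=[CH:6]C.[NH3:5]`. On the left of the arrow, C6 carries the amino group of N5, a methyl group and a double bond to a methylene end. In the second molecule, C9 carries an isopropyl group, H9 and N8, and N8 carries H8.

Now we walk the atoms across the arrow. H9 goes from C9 to C6, so H9-C6 forms and C9-H9 breaks. H8 goes from N8 to N5, so H8-N5 forms and N8-H8 breaks. C6-N5 breaks, and N5 leaves with H8 as ammonia. C9-N8 rises to a double bond, while C6 keeps its own double bond. At the transition state, C9, H9, C6, N5, H8 and N8 form a ring of six atoms.

Before any number goes up, let us hear how one would reason from the drawing alone. The forecaster reasoned that no charges would build up and that no intermediate would be plausible, so the whole change should run in one stage. The two hydrogens should also behave differently. The forecaster pictured H8 as a protic hydrogen that would shift easily to the lone pair of N5. It thought H9 would travel as a hydride-like hydrogen toward C6. The forecaster assumed that C6 would accept H9 well only with C6-N5 already loosening. The forecaster concluded that C6-N5 would change before C9-H9. The transfer of H9 would then be the hard part at the end of the change. The forecaster reasoned that the growth of the new double bond would keep the transition state from being very late. The forecaster judged that the transition state would be central. The forecaster reasoned that a neutral ring passing two hydrogens would be demanding in itself. It thought the methyl and isopropyl groups would give mild help with breaking C6-N5. The forecaster assumed that neither the enamine nor the amine would bring special help.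

Now we follow the calculation along the path, and two conventions go on the board. Unless something else is named, an energy here is an electronic energy at B3LYP-D3(BJ)/def2-SVP in the gas phase, and a barrier is counted from the complex of the two partners. Charges are IAO charges and bond orders are Wiberg bond orders in the IAO basis.

We keep our eyes on five bonds, the two that form and the three that break, and at 1% of the stretch of the path in which the bonds change the electronic energy at B3LYP-D3(BJ)/def2-SVP in the gas phase is 20.1 kcal/mol above the complex of the two partners, with H9-C6 at 1.98 Å (bond order 0.04), H8-N5 at 1.78 Å (0.09), C9-H9 at 1.11 Å (0.89), N8-H8 at 1.04 Å (0.83), C6-N5 at 1.42 Å (1.06).

Where on this stretch does the saddle point sit? The transition state comes at 29% of the stretch of the path in which the bonds change. Regarding its position, the blind forecast that the transition state would be central holds: judged by how far the bond changes have come, the transition state is central.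

How high does the pair have to go to reach it? The climb comes out as a barrier of 74.7 kcal/mol in electronic energy above the complex of the two partners at B3LYP-D3(BJ)/def2-SVP in the gas phase. Beside it stands a barrier of 83.3 kcal/mol in electronic energy above the complex of the two partners at ωB97M-V/def2-TZVP//B3LYP-D3(BJ)/def2-SVP in the gas phase. On the height, the blind forecast of 38.0 kcal/mol for the barrier in electronic energy above the complex of the two partners at B3LYP-D3(BJ)/def2-SVP in the gas phase came out 36.7 kcal/mol too low.

How do the moving bonds pair off? Along the path C9-H9 and H9-C6 change together, and along the path N8-H8 and H8-N5 change together. The next bond to ask about is C6-N5. In the computed path, C9-H9 reaches half of its change at 21% of the stretch of the path in which the bonds change, and C6-N5 reaches half of its change at 81% of that stretch. Concerning the sequence, the blind forecast that C6-N5 would change before C9-H9 along the path does not hold: along the path C9-H9 changes before C6-N5. The forecast that the path would run in one stage holds: along the path the bonds change in one stage.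

One more place on the path deserves a look, with the former H9 on C6, the former H8 on N5 and C6-N5 still to watch. There, at 99% of the stretch of the path in which the bonds change the electronic energy at B3LYP-D3(BJ)/def2-SVP in the gas phase is 45.7 kcal/mol above the complex of the two partners, with H9-C6 at 1.08 Å (bond order 0.93), H8-N5 at 1.03 Å (0.86), C9-H9 at 2.36 Å (0.01), N8-H8 at 1.98 Å (0.06), C6-N5 at 2.02 Å (0.23). At 99% of that stretch the path is not yet at its end: the energy there lies 30.5 kcal/mol above the minimum at the product end of the path. The calculation gives a 15.2 kcal/mol reaction energy in electronic energy between the minima at the two ends of the path at B3LYP-D3(BJ)/def2-SVP in the gas phase.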